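How much of the new ring exists at the top of the barrier in this step? The reaction as drawn is `CC(C)[C:1]#[N+:6][CH2-:7].C/[N:4]=[CH:3]/CC(F)(F)F>>CC(C)[C:1]1=[N:6][CH2:7][N:4](C)[C@H:3]1CC(F)(F)F`. The step drawn here, read from left to right, is a 1,3-dipolar cycloaddition of a nitrile ylide to an imine. Partner A is `[CH2-:7][N+:6]#[C:1]C(C)C`, which bears C1, N6 and C7, and partner B is `C/[N:4]=[CH:3]/CC(F)(F)F`, which bears C3 and N4.

Reading the structures, the bonds that form are C1-C3 and C7-N4, C1-N6 drops from a triple to a double bond, and C3-N4 drops to a single bond. C1 carries the isopropyl group. C3 carries a hydrogen and a methylene group that leads to the trifluoromethyl group, and N4 carries a methyl group. C7 bears only hydrogens and stands on N6. The product holds a five-membered ring. What do the two forming bonds look like at the transition state, which partner gives electrons, and what does the climb cost?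

The optimised saddle point has C1-C3 at 2.30 Å and C7-N4 at 2.39 Å at the transition state. The finished ring has C1-C3 at 1.53 Å at the product end of the path and C7-N4 at 1.47 Å. For the next question, the charges are IAO charges and the bond orders are of Wiberg's kind, in the IAO basis, at B3LYP-D3(BJ)/def2-SVP. How far has each new bond come? On that scale, C1-C3 has covered 29% of the way to its product bond order at the transition state, and C7-N4 has covered 22% of the way to its product bond order. Over the pair, the two forming bonds have made 26% of their change in bond order on average, and this is an early transition state. The saddle point also carries a C3-N4 bond order of 1.66 at the transition state.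

Do the two bonds move as a pair, or does one run ahead? Along the path C1-C3 and C7-N4 change together, and along the path the bonds change in one stage. The computed path has a synchronicity of 0.88 at the transition state.

Which partner gives electrons? In the calculation, partner A has given up 0.17 e of charge at the transition state, and partner B has taken up 0.17 e of charge at the transition state. The frontier orbitals offer a second view of the same pair: the gap from the HOMO of partner B to the LUMO of partner A at B3LYP-D3(BJ)/def2-SVP, 7.1 eV, is larger than the gap from the HOMO of partner A to the LUMO of partner B at B3LYP-D3(BJ)/def2-SVP, 4.8 eV.

What does it cost to bend each partner into shape, and how high is the barrier? Unless something else is named, an energy here is an electronic energy at ωB97M-V/def2-TZVP on geometries from B3LYP-D3(BJ)/def2-SVP in the gas phase and a barrier is counted from the complex of the two partners. For the bending, the electronic distortion energy of partner B at B3LYP-D3(BJ)/def2-SVP in the gas phase, 6.6 kcal/mol, is smaller than that of partner A, 11.5 kcal/mol. For the whole climb, the calculation gives a 10.5 kcal/mol barrier at ωB97M-V/def2-TZVP//B3LYP-D3(BJ)/def2-SVP in the gas phase, in electronic energy, above the complex of the two partners. Where does the step end? The computed profile closes with a -62.0 kcal/mol reaction energy at ωB97M-V/def2-TZVP//B3LYP-D3(BJ)/def2-SVP in the gas phase, in electronic energy, between the minima at the two ends of the path.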